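A: The step as drawn: `O=C(c1cn(Cc2ccccc2)nn1)NC[C:3]#[CH:5].[N-:2]=[N+:7]=[N:1]c1ccc(OC)cc1>>c1(ccc(-[n:1]2[n:7][n:2][c:3]([cH:5]2)CNC(c2cn(nn2)Cc2ccccc2)=O)cc1)OC`. The forecaster reasoned that this should be one thermal, uncatalysed, concerted step.

B: What class of reaction is it, formally?

A: As drawn, the step is a cycloaddition of an azide to a terminal alkyne that gives the 1,4-triazole.

B: Which atoms pair up?

A: C5 is the terminal alkyne carbon and bears the hydrogen. C3 is the internal alkyne carbon and carries a methylene arm. That arm runs through an amide to a triazole ring with a benzyl group. N1 carries the anisyl ring, N7 is the central azide nitrogen and N2 is the terminal one. The new bonds are C5-N1 and C3-N2.

B: Does the amide act on the triple bond?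

A: The forecaster judged the alkyne essentially unactivated because a methylene group would insulate the amide from the triple bond.

B: And the methoxy group on the azide?

A: It reasoned that this group would barely change the barrier because the reaction would have ambiphilic character.

B: What should make up the barrier, then?

A: The forecaster expected the main cost to be bending both partners out of their linear shapes. That distortion should depend little on the substituents. Contact between the partners should add to the barrier. The forecaster judged that increase modest because part of the contact would remain at the transition state.

B: What about the forming bonds?

A: The forecaster reasoned that a strongly exothermic step would have an early transition state with both forming bonds long. It expected slight asynchronicity. C5-N1 should be the shorter bond because N1 should be the more nucleophilic end of the azide and C5 should be the open end of the alkyne. C3-N2 should be the longer bond because the substituent on C3 would get in the way and the terminal nitrogen would engage later.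

B: Now the calculation.

A: The geometries and energies are those of the neural network potential OrbMol v2. The potential was trained to match ωB97M-V with def2-TZVPD. Energies and geometries both include a correction from a small network trained on like steps at the potential's target DFT level. The scale is gas-phase electronic energy, from the partners' complex.

B: How large is the barrier?

A: The computation gives an activation barrier of 27.9 kcal/mol. The blind guess of 23.0 kcal/mol for the barrier came out 4.9 kcal/mol too low. One conformer and arrangement of the partners was followed, and a lower one may exist.

B: And the reaction as a whole?

A: It comes with a -67.2 kcal/mol reaction energy between the path's two minima.

B: What does the saddle point look like in its bonds?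

A: Bond orders (Wiberg) and charges were taken from GFN2-xTB. The alkyne bond shows a C5-C3 bond order of 2.59 at the saddle, and the azide chain shows an N1-N7 bond order of 1.44 and an N7-N2 bond order of 2.07.

B: And the new bonds there?

A: They stand at a C5-N1 bond order of 0.25 and a C3-N2 bond order of 0.27.

B: What lengths do they have in the product?

A: The product has C5-N1 of length 1.35 Å at the path's product end and C3-N2 at 1.36 Å at the path's end.

B: Back to the saddle point, and the bond to C5.

A: The computed structure has C5-N1 of length 2.14 Å at the saddle point. The forecast of 2.10 Å for C5-N1 turned out 0.04 Å too short.

B: And the bond to C3?

A: That same structure shows C3-N2 at 2.14 Å at the transition state. The forecast of 2.24 Å for C3-N2 came out 0.10 Å too long.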